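`F[C@H:6]1[CH:9]=[CH:1][O:3]1>>F/[CH:6]=[CH:9]\[CH:1]=[O:3]`

`C[Si](C)(C)[C@H:6]1[CH:9]=[CH:1][O:3]1>>C[Si](C)(C)/[CH:6]=[CH:9]\[CH:1]=[O:3]`

The two reactions shown share their class: either one, taken from left to right as drawn, is a four-electron ring opening of a 2H-oxete.

A single group separates the two reactions: the fluoro member carries fluorine where the trimethylsilyl member carries a trimethylsilyl group, attached through silicon. On the left-hand side of each stands a four-membered ring of one oxygen and three carbons, with one carbon-carbon double bond in it. On the right-hand side stands an open chain of the same atoms, an unsaturated aldehyde. The same bonds change in both members. O3-C6 breaks, and the ring is gone. O3-C1 rises to a double bond, the carbonyl of the aldehyde. C9-C6 rises to a double bond. C1-C9 drops to a single bond. The changed group sits directly on C6, an atom whose bonds change: on the left-hand side C6 is a ring carbon bonded to O3, on the right-hand side it is the end of the chain.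

Reactants and products keep the structures optimised at B3LYP-D3(BJ)/def2-SVP, where their harmonic frequencies are computed as well; lower means further towards the negative; at 1.0 kcal/mol or less apart, two reaction energies are too close to call; one definition serves both members: right-hand side less left-hand side, taken between the reactant and the product, each at its lowest located minimum; what is compared throughout is the reaction energy at B3LYP-D3(BJ)/def2-SVP in the gas phase; in the zero-point-corrected energy each molecule's electronic energy is raised by the zero-point energy of its harmonic vibrations.

In electronic energy the fluoro member shows a reaction energy of -26.4 kcal/mol, the trimethylsilyl member one of -30.0 kcal/mol; the difference comes to 3.6 kcal/mol, and the lower value belongs to the trimethylsilyl member.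

The fluoro member's reaction energy in the zero-point-corrected energy amounts to -27.0 kcal/mol, the trimethylsilyl member's to -30.2 kcal/mol, so that the trimethylsilyl member lies 3.2 kcal/mol lower.

The difference, the trimethylsilyl member's reaction energy less the fluoro member's, is what a formal exchange would cost or give: the trimethylsilyl member's reaction forwards together with the fluoro member's backwards.

The step from electronic energy to the zero-point-corrected energy changes the reaction energy of the fluoro member by -0.6 kcal/mol and that of the trimethylsilyl member by -0.2 kcal/mol; the difference between the two changes by 0.4 kcal/mol, from -3.6 kcal/mol to -3.2 kcal/mol.

In this class, where 367 pairs of 263 reactions are counted, a reaction energy shifts by 0.5 kcal/mol in the median, a difference by 0.1 kcal/mol (sizes only); eight in ten differences change by 0.3 kcal/mol at most; for the 302 pairs that can be ranked in electronic energy, the ranking in the zero-point-corrected energy is the same in 297, reversed in none and too close to call in 5; the pairs counted for the class include this pair.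

Given a further pair from this class, take the difference in the zero-point-corrected energy to be its value in electronic energy: within 0.3 kcal/mol of that value eight times out of ten; of the 302 ranked pairs the ranking survives in 297; one reaction energy alone shifts by 0.5 kcal/mol in the median, at least double the 0.1 kcal/mol of a difference; agreement between the two settings is counted; the accuracy of the harmonic treatment is a separate matter.

The rule, applied to this pair, misses by 0.4 kcal/mol, outside the 0.3 kcal/mol allowed; the trimethylsilyl member stays the lower member, in electronic energy and in the zero-point-corrected energy.

How often such an estimate holds was counted on some computed cases of the class; for further cases it may hold less often.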